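The forecaster thought first of a cycloaddition in which both new carbon-carbon bonds are made in the same event. Let us put the structures on the board before we go on with that reasoning: partner A is `[CH2:2]=[CH:4]/[CH:8]=[CH:3]/Br`, which bears C2, C3, C4 and C8, and partner B is `O=C1C=CC(=O)[C:6](Cl)=[CH:9]1`, which bears C6 and C9. As drawn, C2 is the methylene end of the four-carbon chain and C3 is the end that carries bromine. On the other molecule, C6 carries chlorine and C9 carries a hydrogen. C2-C6 forms and C3-C9 forms, and the product has a new six-membered ring fused to the old one.

On the height of the climb, the forecaster reasoned that the ring with its two carbonyl groups would be strongly electron-poor, and that the chlorine on C6 would pull still further density out of the reacting double bond. It thought the bromine would be only a weak donor. The forecaster concluded that the mismatch in polarity between the two molecules should nevertheless give a fairly low barrier.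

On the two new bonds, the forecaster expected them to be unequal. It reasoned that a halogen at either end should slow bond making there. The forecaster argued that the bromine-bearing carbon would also hold the smaller frontier coefficient of the chain, so that C3-C9 should lag and be clearly the longer of the two. The forecaster judged that both bonds would still be a good way from their product lengths while the ring would be partly made, so the transition state should be central.

Now we turn to the calculation, and we begin with geometry. The reacting atoms form a ring of six atoms at the endo saddle point, which has a single imaginary frequency of 455i cm-1. For the methylene end, the optimised structure shows a C2-C6 distance of 2.20 Å at the transition state. The forecast of 2.20 Å for C2-C6 came out exactly right, which counts as a hit. At the brominated end we find a C3-C9 distance of 2.21 Å. Here the forecast of 2.45 Å for C3-C9 came out 0.24 Å too long.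

Next we ask what it costs to get there. A word on conventions: what follows is electronic energy at ωB97M-V/def2-TZVP on geometries from B3LYP-D3(BJ)/def2-SVP in the gas phase wherever nothing else is named, with each barrier counted from the separated molecules. We write down a barrier of 9.2 kcal/mol in electronic energy above the separated molecules at B3LYP-D3(BJ)/def2-SVP in the gas phase. We can take that number apart, and the 22.7 kcal/mol of electronic energy to distort partner A, the 13.1 kcal/mol of electronic energy to distort partner B and the electronic interaction energy of -26.6 kcal/mol between them add up to the barrier of 9.2 kcal/mol in electronic energy above the separated molecules at B3LYP-D3(BJ)/def2-SVP in the gas phase. Beside it on the board we write a barrier of 16.3 kcal/mol in electronic energy above the separated molecules at ωB97M-V/def2-TZVP//B3LYP-D3(BJ)/def2-SVP in the gas phase. On that quantity, the blind forecast of 14.0 kcal/mol for the barrier in electronic energy above the separated molecules at ωB97M-V/def2-TZVP//B3LYP-D3(BJ)/def2-SVP in the gas phase came out 2.3 kcal/mol too low.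

Then there is the other side of the hill, where we have a reaction energy of -44.1 kcal/mol in electronic energy between the separate, relaxed molecules of the two sides at ωB97M-V/def2-TZVP//B3LYP-D3(BJ)/def2-SVP in the gas phase.

What remains is how far the bonding has come at the saddle point. For this we need definitions: bond orders are Wiberg bond orders in the IAO basis and charges are IAO charges, at B3LYP-D3(BJ)/def2-SVP. By that count, C2-C6 stands at 37% of its change in bond order at the transition state, and C3-C9 stands at 36% of its change in bond order. Concerning the place of the saddle point on the path, the blind forecast that the transition state would be central does not hold: the transition state is early.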